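Question: for the rearrangement `[H]/[N:3]=[C:9](\N)[CH:6](N)[C:7]#N>>N#[C:7][NH:3]/[C:9](N)=[CH:6]\N`, what would one forecast from the structures alone for the barrier, for the two changing bonds and for the position of the transition state, and what does the calculation give?

The forecaster pictured the step as a shift of the cyano group from one end of a three-atom unit to the other. The forecaster reasoned that the cyano carbon would have to bridge both ends at once in a four-membered arrangement. It reasoned that the cyano carbon could take up electron density while bridging, and that the amino groups would help to release it. The forecaster argued that a four-centre geometry should nevertheless be costly, since the two partial bonds to a linear cyano carbon could not both be aligned at once. From this it expected a barrier that would be high for a shift within one molecule. The forecaster judged the breaking and the forming bond to be of like type, both single bonds to the same migrating carbon. It therefore expected a central transition state, and it expected both partial bonds to be stretched to the same length.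

Now the structures as drawn. In the reactant `[H]/[N:3]=[C:9](\N)[CH:6](N)[C:7]#N` the cyano carbon C7 is bonded to C6, which also bears an amino group, and C6 is bonded to C9, the carbon that bears an amino group and the imine nitrogen N3. In the product `N#[C:7][NH:3]/[C:9](N)=[CH:6]\N` C7 is bonded to N3. Between the two pictures C6-C7 breaks and N3-C7 forms. C6-C9 rises to a double bond. C9-N3 drops to a single bond. The reacting atoms N3, C9, C6 and C7 make up a ring of four atoms at the saddle point.

For the geometry of that ring the calculation gives lengths of 1.46 Å for N3-C7 and 1.90 Å for C6-C7 at the transition state. On what the next numbers mean: charges are IAO charges and bond orders are Wiberg bond orders in the IAO basis, at B3LYP-D3(BJ)/def2-SVP on the data set's geometries. The calculation gives N3-C7 with a bond order of 0.91 at the transition state and C6-C7 with a bond order of 0.50. The two bonds of the three-atom unit come out as C6-C9 with a bond order of 1.12 and C9-N3 with a bond order of 1.33. On each bond's share of its change: N3-C7 stands at 74% of its change in bond order, and C6-C7 stands at 51% of its change in bond order. For the pair as a whole, on average the two forming and breaking bonds stand at 63% of their change in bond order. The charges in the ring are 0.14 e on C7, -0.17 e on C6 and -0.29 e on N3.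

The question of height comes next, and for it a convention is needed: what follows is electronic energy at B3LYP-D3/TZVP in the gas phase wherever nothing else is named, with each barrier counted from the reactant as the data set optimised it on its own. Bond orders and charges are ours, at B3LYP-D3(BJ)/def2-SVP on the geometries of the RGD1 data set; the energies are that set's own, at B3LYP-D3/TZVP; the set assigned the saddle point to this reaction with a trained classifier, and it reports no path followed from it at a DFT level. For the forward direction the calculation gives a barrier of 67.9 kcal/mol in electronic energy at B3LYP-D3/TZVP in the gas phase (above the reactant as the data set optimised it on its own). Between the two sides it gives a 10.6 kcal/mol reaction energy in electronic energy at B3LYP-D3/TZVP in the gas phase (between the molecules of the two sides, each as the data set optimised it on its own). For the way back it gives a reverse barrier of 57.3 kcal/mol in electronic energy at B3LYP-D3/TZVP in the gas phase (above the product as the data set optimised it on its own).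

The verdicts, item by item. On the barrier: the blind forecast of 46.0 kcal/mol for the barrier in electronic energy at B3LYP-D3/TZVP in the gas phase (above the reactant as the data set optimised it on its own) lies 21.9 kcal/mol under the calculated value. On the position of the saddle point: the blind forecast that the transition state would be central does not hold: the saddle point is late. On the forming bond: the blind forecast of 2.05 Å for N3-C7 at the transition state is 0.59 Å longer than the calculated value. On the breaking bond: the forecast of 2.05 Å for C6-C7 is 0.15 Å longer than the calculated value and counts as a hit.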